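`C[C:9](CC(F)F)([CH3:3])[N+:2](C)(C)[O-:7]`

A: Begin at N2. It carries a positive charge, two methyl groups and O7, and O7 carries the negative charge. N2 is bonded to C9, which also holds a methyl group, a difluoroethyl chain and C3. C3 is a methyl carbon, and H3 is one of its hydrogens.

B: So O7 and H3 belong to groups on neighbouring atoms. What does the step make of them?

A: The step as drawn is `C[C:9](CC(F)F)([CH3:3])[N+:2](C)(C)[O-:7]>>C[C:9](CC(F)F)=[CH2:3].C[N:2](C)[OH:7]`.

B: Then which bonds change?

A: H3-O7 forms, H3-C3 breaks and C9-N2 breaks. C3-C9 rises to a double bond.

A: The step drawn here, read from left to right, is a Cope elimination.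

B: Where do the structures come from?

A: The saddle point and the minima on both sides were optimised at B3LYP-D3(BJ)/def2-SVP, and every other level here is a single point on those geometries. The level is B3LYP-D3(BJ)/def2-SVP in the gas phase, the energies are given in electronic energy and a barrier is counted from the reactant at its lowest located minimum, unless something else is named.

B: How far from that reference does each other level put the barrier?

A: Take one level at a time. With B3LYP-D3(BJ)/def2-SVP as the reference, B3LYP/def2-SVP//B3LYP-D3(BJ)/def2-SVP gives a barrier, counted from the reactant at its lowest located minimum, that is 1.6 kcal/mol lower, in electronic energy in the gas phase.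

B: And the next name on the list?

A: Here, with B3LYP-D3(BJ)/def2-SVP as the reference, B3LYP-D3(BJ)/6-31G(d)//B3LYP-D3(BJ)/def2-SVP gives a barrier, counted from the reactant at its lowest located minimum, that is 3.3 kcal/mol higher, in electronic energy in the gas phase.

B: Now the levels built on another functional name?

A: There are two of those, and the first case is this: with B3LYP-D3(BJ)/def2-SVP as the reference, M06-2X/6-311+G(d,p)//B3LYP-D3(BJ)/def2-SVP gives a barrier, counted from the reactant at its lowest located minimum, that is 11.2 kcal/mol higher, in electronic energy in the gas phase. For its partner, with B3LYP-D3(BJ)/def2-SVP as the reference, M06-2X/6-31G(d)//B3LYP-D3(BJ)/def2-SVP gives a barrier, counted from the reactant at its lowest located minimum, that is 11.8 kcal/mol higher, in electronic energy in the gas phase.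

B: One name remains.

A: For that one, with B3LYP-D3(BJ)/def2-SVP as the reference, ωB97X-D/6-311+G(d,p)//B3LYP-D3(BJ)/def2-SVP gives a barrier, counted from the reactant at its lowest located minimum, that is 7.9 kcal/mol higher, in electronic energy in the gas phase.

B: What are the barriers themselves, level by level?

A: In the same order, one set of structures, the saddle point and the minima on both sides as optimised at B3LYP-D3(BJ)/def2-SVP, gives a barrier in electronic energy above the reactant at its lowest located minimum in the gas phase of 16.9 kcal/mol at B3LYP-D3(BJ)/def2-SVP, 15.3 kcal/mol at B3LYP/def2-SVP, 20.2 kcal/mol at B3LYP-D3(BJ)/6-31G(d), 28.1 kcal/mol at M06-2X/6-311+G(d,p), 28.7 kcal/mol at M06-2X/6-31G(d) and 24.8 kcal/mol at ωB97X-D/6-311+G(d,p).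

B: Now the two ends of the step. What separates the reactant from the two products?

A: The reference level has a 4.8 kcal/mol reaction energy in electronic energy between the separate, relaxed molecules of the two sides at B3LYP-D3(BJ)/def2-SVP in the gas phase. Beside it stands a -5.2 kcal/mol reaction energy in electronic energy between the separate, relaxed molecules of the two sides at B3LYP/def2-SVP//B3LYP-D3(BJ)/def2-SVP in the gas phase. The next line of the comparison is a 7.7 kcal/mol reaction energy in electronic energy between the separate, relaxed molecules of the two sides at B3LYP-D3(BJ)/6-31G(d)//B3LYP-D3(BJ)/def2-SVP in the gas phase.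

B: And the remaining three levels?

A: One has a 5.9 kcal/mol reaction energy in electronic energy between the separate, relaxed molecules of the two sides at M06-2X/6-311+G(d,p)//B3LYP-D3(BJ)/def2-SVP in the gas phase. Its partner has a 10.5 kcal/mol reaction energy in electronic energy between the separate, relaxed molecules of the two sides at M06-2X/6-31G(d)//B3LYP-D3(BJ)/def2-SVP in the gas phase. The set closes with a 5.0 kcal/mol reaction energy in electronic energy between the separate, relaxed molecules of the two sides at ωB97X-D/6-311+G(d,p)//B3LYP-D3(BJ)/def2-SVP in the gas phase.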